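The formyl member: `C[C:2](=[O:7])[O:1][C:3](C)(C=O)[CH3:6]>>C[C:2]([OH:7])=[O:1].C[C:3](C=O)=[CH2:6]`

The phenyl member: `C[C:2](=[O:7])[O:1][C:3](C)(c1ccccc1)[CH3:6]>>C[C:2]([OH:7])=[O:1].C[C:3](c1ccccc1)=[CH2:6]`

Taken from left to right as drawn, each of the two reactions is an ester pyrolysis (syn elimination of an acid from a carboxylic or carbonic ester).

One group is swapped between the two structures: the formyl member has a formyl group on C3 where the phenyl member has a phenyl group. The left-hand side of each reaction is a single molecule, an acetate ester of a tertiary carbon. There C3 carries the ester oxygen O1, a methyl group, the varied group and the methyl carbon C6, which holds H6. The right-hand side of each reaction is two molecules: acetic acid and an alkene.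

The same bonds change in both members. H6-O7 is the new bond, and it gives the acid its hydroxyl group. C6-H6 and C3-O1 are gone. In the alkene, C6-C3 rises to a double bond. In the acid, O1-C2 rises to a double bond and C2-O7 drops to a single bond.

The varied group is bonded directly to C3, an atom whose bonds change. On the left-hand side, that carbon holds O1. On the right-hand side, it is one end of the new double bond of the alkene.

Both reaction energies are defined alike: the difference between the separate, relaxed molecules of the two sides, with the left-hand side subtracted; at neither level is a structure relaxed again: reactants and products stand as optimised at B3LYP-D3(BJ)/def2-SVP; what is compared throughout is the electronic reaction energy in the gas phase; which member has the lower, that is the more negative, reaction energy is said only for differences above 1.0 kcal/mol.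

The formyl member's reaction energy at M06-2X/def2-TZVP amounts to 15.1 kcal/mol, the phenyl member's to 15.7 kcal/mol, 0.6 kcal/mol from each other: no lower member is named.

Taken at ωB97M-V/def2-TZVP, the reaction energy is 15.3 kcal/mol in the formyl member's case and 16.4 kcal/mol in the phenyl member's: the formyl member is lower in reaction energy by 1.1 kcal/mol.

On paper, the phenyl member's reaction forwards and the formyl member's backwards add up to an exchange, whose energy is the phenyl member's reaction energy less the formyl member's.

The step from M06-2X/def2-TZVP to ωB97M-V/def2-TZVP changes the reaction energy of the formyl member by +0.2 kcal/mol and that of the phenyl member by +0.7 kcal/mol; the difference was +0.6 kcal/mol and becomes +1.1 kcal/mol: a change of 0.5 kcal/mol.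

In this class, where 202 pairs of 216 reactions are counted, a reaction energy shifts by 0.3 kcal/mol in the median, a difference by 0.3 kcal/mol (sizes only); eight in ten differences change by 0.8 kcal/mol at most; for the 122 pairs that can be ranked at M06-2X/def2-TZVP, the ranking at ωB97M-V/def2-TZVP is the same in 110, reversed in none and too close to call in 12; this pair is one of the pairs counted for the class.

If a pair is a new one of this class, estimate the difference at ωB97M-V/def2-TZVP by the one at M06-2X/def2-TZVP; eight times out of ten the two lie within 0.8 kcal/mol; in 110 of the 122 ranked pairs the lower member stays the same; single reaction energies are shifted no more than differences in this class: 0.3 kcal/mol against 0.3 kcal/mol in the median; whether either level is right in itself, these counts do not say.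

For this pair the rule is off by 0.5 kcal/mol, a miss within the 0.8 kcal/mol that covers eight pairs in ten; and a ranking is possible at ωB97M-V/def2-TZVP (the formyl member lower) but not at M06-2X/def2-TZVP.

How often such an estimate holds was counted on some computed cases of the class; for further cases it may hold less often.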